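The question is how high the barrier is for `N#C[C:7]1=[CH:5][CH:1]=[CH:3]CC1.COC(=O)[C:6]#[C:4]C(F)(F)F>>COC(=O)[C:6]1=[C:4](C(F)(F)F)[C@H:3]2CC[C@:7]1(C#N)[CH:5]=[CH:1]2`, how long the two forming bonds are at the transition state, and what that transition state looks like.

The forecaster thought that the ring would lock the diene in the shape it needs, and that no conformational penalty should be paid. The step drawn here, read from left to right, is a Diels-Alder reaction with an alkyne as the dienophile. Turning an acyl group about its bond to the alkyne carbon can give more than one saddle point, and only one of them is given here, so its barrier is not shown to be the lowest; in a check of twelve reactions of ester and ketone alkynes (b3lyp-d3bj with def2-svp, three starts each, one group turned) two or three were found, the next about as high as the lowest on ten. Partner A is `N#C[C:7]1=[CH:5][CH:1]=[CH:3]CC1`, which bears C1, C3, C5 and C7, and partner B is `COC(=O)[C:6]#[C:4]C(F)(F)F`, which bears C4 and C6.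

Reading the drawing atom by atom gives the following. In partner A, C7 carries the cyano group, C5 and C1 are the inner carbons of the diene, and C3 is its other terminus, a ring carbon with one hydrogen. In partner B, C6 carries the ester group and C4 the trifluoromethyl group, with a triple bond between them. Two bonds form, C7-C6 and C3-C4. C5-C1 rises to a double bond, while C7-C5 and C1-C3 each drop to a single bond. The triple bond C6-C4 becomes a double bond. In the product, C3 and C7 are joined by three two-carbon bridges: C4 and C6, C1 and C5, and the two methylene carbons of the old ring.

From these structures a forecast can be built. The forecaster reasoned that the ester and trifluoromethyl groups should make the alkyne a good partner for a diene. It reasoned that the cyano group at C7 should deactivate the diene, and that the electronic match would be only moderate. The forecaster argued that the linear alkyne carbons must bend as the bonds form, and that this would add to the barrier. The quaternary centre being built at C7 was thought to add a further cost. The forecaster inferred one figure for the barrier from these points.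

For the lengths, C3-C4 should be the shorter of the two forming bonds at the saddle point, since that diene terminus would be the freer end. The forecaster assumed that C4 would be the more electrophilic alkyne carbon at this contact. C7-C6 was expected to trail, at a quaternary centre next to the ester group. The forecaster judged that both distances would stay above product bond lengths, and that the alkyne would be only partly bent. It concluded that the transition state would be central.

The optimised saddle point carries a single imaginary frequency of 363i cm-1, and the path has a single stage. The path ends with C7-C6 measuring 1.54 Å at the product end of the path, and the saddle point has C7-C6 measuring 2.59 Å at the transition state. The forecast of 2.45 Å for C7-C6 turned out 0.14 Å too short, which counts as a hit. The companion bond ends the path with C3-C4 measuring 1.52 Å at the product end of the path, and the saddle point has C3-C4 measuring 2.07 Å at the transition state. The forecast of 2.15 Å for C3-C4 turned out 0.08 Å too long, which counts as a hit.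

How high does this structure lie? The setting, unless another is named: electronic energy, ωB97X-D/def2-TZVP//B3LYP-D3(BJ)/def2-SVP, the gas phase, with a barrier measured from the separated molecules. On the geometries optimised at B3LYP-D3(BJ)/def2-SVP, the saddle point's and those of the minima on both sides, the barrier in electronic energy above the separated molecules in the gas phase comes to 5.5 kcal/mol at B3LYP-D3(BJ)/def2-SVP, 10.6 kcal/mol at B3LYP-D3(BJ)/def2-TZVP, 13.0 kcal/mol at M06-2X/def2-TZVP, 10.8 kcal/mol at ωB97X-D/def2-SVP and 15.6 kcal/mol at ωB97X-D/def2-TZVP. The blind forecast of 23.0 kcal/mol for the barrier in electronic energy above the separated molecules at ωB97X-D/def2-TZVP//B3LYP-D3(BJ)/def2-SVP in the gas phase turned out 7.4 kcal/mol too high. Across the whole step the calculation has a -52.5 kcal/mol reaction energy in electronic energy between the separate, relaxed molecules of the two sides at ωB97X-D/def2-TZVP//B3LYP-D3(BJ)/def2-SVP in the gas phase.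

What does the climb consist of? One cost is 16.1 kcal/mol of electronic energy to distort partner A into its transition-state shape at B3LYP-D3(BJ)/def2-SVP in the gas phase. The second cost is 12.6 kcal/mol of electronic energy to distort partner B into its transition-state shape at B3LYP-D3(BJ)/def2-SVP in the gas phase. Against these costs stands an electronic interaction energy of -23.1 kcal/mol between the two distorted partners at the transition state at B3LYP-D3(BJ)/def2-SVP in the gas phase.

Which orbital pair meets across the smaller distance? The relevant levels are the HOMO of partner A at -6.5 eV at B3LYP-D3(BJ)/def2-SVP and the LUMO of partner B at -2.1 eV at B3LYP-D3(BJ)/def2-SVP. The gap from the HOMO of partner B to the LUMO of partner A at B3LYP-D3(BJ)/def2-SVP, 6.3 eV, is larger than the gap from the HOMO of partner A to the LUMO of partner B at B3LYP-D3(BJ)/def2-SVP, 4.4 eV.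

By bond order is meant the Wiberg bond order in the IAO basis, by charge the IAO charge, at B3LYP-D3(BJ)/def2-SVP. Charge moves between the two molecules on the way up: partner A has given up 0.16 e of charge at the transition state, and partner B has taken up 0.16 e of charge at the transition state.

The forming bonds come out with a bond order of 0.18 for C7-C6 at the transition state and a bond order of 0.39 for C3-C4. The old diene framework shows a bond order of 1.34 for C5-C1, a bond order of 1.49 for C7-C5 and a bond order of 1.43 for C1-C3. The alkyne unit has a bond order of 2.36 for C6-C4. Measured against the whole path, C7-C6 has made 19% of its change in bond order, and C3-C4 has made 39% of its change in bond order. On average the two forming bonds stand at 29% of their change in bond order. The structure has a synchronicity of 0.64 at the transition state. Of the stretching of the two forming bonds in the imaginary mode, C7-C6 makes up 19%.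

Where on the path does the saddle point stand? The blind forecast that the transition state would be central does not hold: the saddle point is early.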